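`C[O:6][CH:3](N)[CH2:9][N:2](C)O`

C3-N2, C9-O6, C3-O6 and C9-N2 are the bonds to be made and broken in `C[O:6][CH:3](N)[CH2:9][N:2](C)O>>C[O:6][CH2:9][CH:3](N)[N:2](C)O`. Sorted by what happens to the bonds, this step stands with steps that start from one molecule, from two public data sets, recomputed at one level, in which likewise a carbon-nitrogen bond forms, a carbon-oxygen bond forms, a carbon-nitrogen bond breaks and a carbon-oxygen bond breaks. The class takes in which changing bonds share an atom and leaves out all else in a structure; in size the members go up to 9 non-hydrogen atoms.

What is the reactant? It is an open chain with no ring, and at its centre stand two bonded carbons, C3 and C9. Besides C9, C3 carries the methoxy oxygen O6, an amino group and one hydrogen. C9 is a methylene carbon, and its other non-hydrogen neighbour is N2.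

What sits on the oxygen and the nitrogen? O6 bears a methyl group and is bonded to C3. N2 has three single bonds: to C9, to a methyl group and to a hydroxyl group.

Which bonds are lost, and which replace them? C3-O6 breaks and C9-N2 breaks. C3-N2 forms and C9-O6 forms. The oxygen and the nitrogen thus trade carbons.

Which atoms make up the ring at the saddle point? C3, C9, O6 and N2 form a ring of four atoms there.

What is new in the product? The methylene carbon C9 now bears the methoxy oxygen O6. C3 now bears N2 with its methyl and hydroxyl groups, next to the amino group and the hydrogen.

One level throughout, B3LYP-D3(BJ)/def2-SVP, gas phase, geometries and harmonic frequencies included; in this class one molecule passes through the saddle point; each barrier is taken from the minimum at the reactant end of the path. To the electronic barrier is added the change in zero-point energy, the energy that a molecule's vibrations keep even at absolute zero. This step has an electronic barrier of 78.2 kcal/mol; with zero-point energy it stands at 74.2 kcal/mol: a correction of -4.0 kcal/mol. Over 104 counted steps of the class: a median correction of -4.0 kcal/mol, -4.6 kcal/mol to -2.8 kcal/mol for four in five; this step's correction lies inside that range. An estimate for a further step of the class: its electronic barrier with 4.0 kcal/mol taken off, give or take 1.2 kcal/mol; at least four counted steps in five bear that out. Applied here the rule yields 74.2 kcal/mol, the calculation 74.2 kcal/mol; that leaves 0.0 kcal/mol, which is inside the margin. On the same geometries the more reliable ωB97M-V/def2-TZVP gives this step an electronic barrier of 86.4 kcal/mol.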